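I start with the bonds. In `C[C:6]#[N+:1][O-:7].[CH2:3]=[S:9]>>C[C:6]1=[N:1][O:7][CH2:3][S:9]1`, C6-S9 and O7-C3 form. S9-C3 drops to a single bond. C6-N1 goes from triple to double as drawn. No bond is drawn as breaking outright. The step drawn here, read from left to right, is a 1,3-dipolar cycloaddition of a nitrile oxide to a thiocarbonyl group. Partner A is `C[C:6]#[N+:1][O-:7]`, which bears N1, C6 and O7, and partner B is `[CH2:3]=[S:9]`, which bears C3 and S9.

Now the groups. C6 carries a methyl group. C3 carries two hydrogens. O7 has the formal negative charge and N1 the formal positive one. The product ring has five atoms: C6, N1, O7, C3 and S9.

I write down what is open. Do the two new bonds grow at one pace? Where between the two ends does the saddle point lie? Which partner gives electrons? What does it cost to bend each partner into shape? How high is the climb, and where does the step end?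

I go to the geometry. The saddle point has a single imaginary frequency of 292i cm-1. The optimised structure has lengths of 2.49 Å for C6-S9 and 2.26 Å for O7-C3 at the transition state. The path ends at a C6-S9 distance of 1.78 Å at the product end of the path and an O7-C3 distance of 1.42 Å.

Lengths alone leave the pace open, so I need bond orders. Here, bond orders are Wiberg bond orders in the IAO basis and charges are IAO charges, at B3LYP-D3(BJ)/def2-SVP. For the new bonds I read C6-S9 with a bond order of 0.25 at the transition state and O7-C3 with a bond order of 0.26. O7-C3 and C6-S9 are about equally far along at the transition state. The path runs in one stage. Now the position on the path. On average the two forming bonds stand at 23% of their change in bond order at the transition state, and this is an early transition state. The bonds already present stand at C6-N1 with a bond order of 2.19 at the transition state, S9-C3 with a bond order of 1.70 and N1-O7 with a bond order of 1.40.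

Next, the electrons. Which way do they go? Partner A has given up 0.09 e of charge at the transition state, and partner B has taken up 0.09 e of charge at the transition state.

I turn to energies. Here, unless something else is named, an energy here is an electronic energy at ωB97M-V/def2-TZVP on geometries from B3LYP-D3(BJ)/def2-SVP in the gas phase, and a barrier is counted from the complex of the two partners. I check both orbital pairings. The gap from the HOMO of partner B to the LUMO of partner A at B3LYP-D3(BJ)/def2-SVP, 7.0 eV, is larger than the gap from the HOMO of partner A to the LUMO of partner B at B3LYP-D3(BJ)/def2-SVP, 4.3 eV.

What about the bending? The electronic distortion energy of partner B at B3LYP-D3(BJ)/def2-SVP in the gas phase, 1.6 kcal/mol, is smaller than that of partner A, 11.5 kcal/mol. Once bent, the partners meet with an electronic interaction energy of -15.3 kcal/mol between the two distorted partners at the transition state at B3LYP-D3(BJ)/def2-SVP in the gas phase.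

That leaves the two heights I asked about. The climb comes out as a 5.5 kcal/mol barrier in electronic energy above the complex of the two partners at ωB97M-V/def2-TZVP//B3LYP-D3(BJ)/def2-SVP in the gas phase. The step ends with a -45.6 kcal/mol reaction energy in electronic energy between the minima at the two ends of the path at ωB97M-V/def2-TZVP//B3LYP-D3(BJ)/def2-SVP in the gas phase.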